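On seeing `Cc1cc(C#N)cc(C)c1O[c:5]1c([N+](=O)[O-])cn[c:1](Nc2ccc(C#N)cc2)[cH:3]1.F[C:6](F)F>>Cc1cc(C#N)cc(C)c1O[C:5]1=C([N+](=O)[O-])C=N[C:1](Nc2ccc(C#N)cc2)[C@@H:3]1[C:6](F)(F)F`, the forecaster thought first of an electrophilic radical meeting a ring that bears a nitro group. The drawing shows an addition of a small carbon radical to a ring carbon of a six-membered aromatic ring.

As drawn, the ring holds one nitrogen atom, and the nitro group stands on the carbon next to C5. C3 carries a hydrogen and lies between C1 and C5. C1 carries the anilino nitrogen, and C5 carries the aryloxy oxygen. On the right-hand side, C3 holds both its hydrogen and the trifluoromethyl carbon C6. C3-C6 is the new bond. C3-C1 and C5-C3 drop to single bonds, and the product is drawn with its radical centre at C1.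

The forecaster reasoned that the two lone-pair donors on C1 and C5 would push electron density onto C3. C3 should then be the most nucleophilic site of an otherwise electron-poor ring. The low-lying singly occupied orbital of the radical should accept charge from that ring at the transition state. The forecaster expected the same donors to stabilize the new radical, and it judged the addition to be clearly exothermic. The electronic cost of the addition should be slight. The free energy barrier should then come almost entirely from the entropy lost when two species combine in the gas phase. The forecaster concluded that the transition state should be early, and it expected the forming C3-C6 bond to remain long there, well beyond its final length.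

Turning to the computed step, the scale is gas-phase free energy (low modes treated after Grimme, 298 K, 1 atm), from the separated molecules. The neural network potential OrbMol v2 produced energies and structures.

The addition of C6 to C3 has a barrier of 15.1 kcal/mol. The blind guess of 10.0 kcal/mol for the barrier lay 5.1 kcal/mol too low. For the step as a whole there is a -9.1 kcal/mol reaction energy, between the isolated, relaxed molecules of the two sides. The barrier is that of a single starting conformer.

The geometry of the ring comes next. Around C3, the computation gives a C3-C1 separation of 1.40 Å at the reactant end of the path, a C3-C1 distance of 1.43 Å at the saddle point and a C3-C1 distance of 1.52 Å at the product end. The neighbouring ring bond has C5-C3 measuring 1.38 Å at the reactant end, a C5-C3 distance of 1.40 Å at the saddle and a C5-C3 distance of 1.50 Å in the path's last minimum.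

There remains the new bond. The optimised structures show C3-C6 at 1.54 Å at the path's product end and a C3-C6 distance of 2.26 Å in the transition structure. The guess of 2.32 Å for C3-C6 ended up 0.06 Å too long. The potential approximates ωB97M-V/def2-TZVPD. A fit to DFT on like steps raised the energy of the separated reactants by four tenths of a kcal/mol.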